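The diene `COC(=O)[C:5]1=[CH:1][CH:3]=[CH:4]C1` is a five-membered ring whose two diene ends, C4 and C5, are joined through a methylene carbon. C5 carries a methoxycarbonyl group and C4 carries no substituent. The aldehyde `[O:7]=[CH:9]C1OCCO1` has a five-membered ring with two oxygens on its carbonyl carbon C9. The cycloaddition of the two is drawn as `COC(=O)[C:5]1=[CH:1][CH:3]=[CH:4]C1.C1COC([CH:9]=[O:7])O1>>COC(=O)[C@:5]12C[C@H:4]([CH:3]=[CH:1]1)[C@H:9](C1OCCO1)[O:7]2`. Two bonds form, C4-C9 and C5-O7. C9-O7, C1-C5 and C4-C3 each drop to a single bond, and C3-C1 rises to a double bond. The second member starts from `CC1=CC=CC1` and the same aldehyde, with a methyl group in place of the methoxycarbonyl group. The varied group therefore sits on an atom that gains a bond.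

From the structures the forecaster reasoned that the aldehyde is the electron-poor partner. It reasoned that the barrier would depend mainly on how electron-rich the diene is and how well C5 can support positive character. A methyl group on C5 should raise the occupied orbital energy of the diene and stabilise that positive charge. The ester group should withdraw electron density from the diene and destabilise cationic character at C5. The forecaster expected the methyl member to have the lower barrier, and it also guessed the size of the gap.

The level is ωB97M-V/def2-TZVP//B3LYP-D3(BJ)/def2-SVP in the gas phase, the energies are given in electronic energy and a barrier is counted from the separated molecules, unless something else is named. The blind forecast that the methyl member would have the lower barrier holds: the barrier in electronic energy above the separated molecules at ωB97M-V/def2-TZVP//B3LYP-D3(BJ)/def2-SVP in the gas phase for the methoxycarbonyl member, 16.0 kcal/mol, is higher than that for the methyl member, 10.4 kcal/mol. As to the size of the gap, the blind forecast of 4.0 kcal/mol for the gap by which the methyl member would lie below the other, both barriers taken in electronic energy above the separated molecules at ωB97M-V/def2-TZVP//B3LYP-D3(BJ)/def2-SVP in the gas phase, came out 1.6 kcal/mol too small, which counts as a hit. In the calculation, the barrier in electronic energy above the separated molecules at ωB97M-V/def2-TZVP//B3LYP-D3(BJ)/def2-SVP in the gas phase of the methoxycarbonyl member lies 5.6 kcal/mol above that of the methyl member.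

The transition state of the methoxycarbonyl member is endo and s-trans, with the oxygen of the non-reacting carbonyl group on the side of its bond to C5 away from the double bond C1-C5. That of the methyl member is endo. By bond order is meant the Wiberg bond order in the IAO basis, at B3LYP-D3(BJ)/def2-SVP. The bond to ask about now is C5-O7, the one that reaches the atom bearing the varied group. C5-O7 at the transition state of the methoxycarbonyl member, 2.18 Å, is shorter than that bond at the transition state of the methyl member, 2.23 Å. At the other end of the diene, the methoxycarbonyl member shows a C4-C9 distance of 1.88 Å at the transition state of the methoxycarbonyl member, and the methyl member shows a C4-C9 distance of 1.91 Å at the transition state of the methyl member. Within each member, the two forming bonds can be set against each other: at the transition state of the methoxycarbonyl member, C5-O7 is less advanced than C4-C9, and C4-C9 is further along than C5-O7 at the transition state of the methyl member. The two members are about the same in the share of its change in bond order that C4-C9 has made and the share of its change in bond order that C5-O7 has made, all at the transition state. Along the path, the transition state is central in both members. The step ends at the bicyclic products, where the reaction energy in electronic energy between the separate, relaxed molecules of the two sides at ωB97M-V/def2-TZVP//B3LYP-D3(BJ)/def2-SVP in the gas phase for the methyl member, -18.3 kcal/mol, is lower than that for the methoxycarbonyl member, -11.3 kcal/mol. For the level of the geometries, the barrier in electronic energy above the separated molecules at B3LYP-D3(BJ)/def2-SVP in the gas phase for the methoxycarbonyl member, 11.4 kcal/mol, is higher than that for the methyl member, 5.8 kcal/mol.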